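`N#CC/[CH:7]=[CH:1]/[CH2:6][B:5](Cl)Cl>>N#CC[C@H:7]([CH:1]=[CH2:6])[B:5](Cl)Cl`

`CC(=O)c1ccc(/[CH:7]=[CH:1]/[CH2:6][B:5](Cl)Cl)cc1>>CC(=O)c1ccc([C@H:7]([CH:1]=[CH2:6])[B:5](Cl)Cl)cc1`

One class holds both reactions shown: taken from left to right as drawn, either one is a 1,3-borotropic shift of an allylboron compound.

Both the cyanomethyl member and the 4-acetylphenyl member are built on the same three-carbon chain, C7, C1 and C6, with a boron atom, B5, carrying two chlorines. On the left-hand side of each reaction, B5 is bonded to C6, and the double bond lies between C1 and C7. On the right-hand side, B5 is bonded to C7, and the chain ends in a vinyl unit made up of C1 and C6.

Read as a bookkeeping job, the right-hand side has one bond that the left-hand side lacks: B5-C7 forms. B5-C6 is lost. C6-C1 rises to a double bond, and C1-C7 drops to a single bond. C7 starts as a double-bond carbon with one hydrogen and ends as a saturated carbon with four different substituents: hydrogen, B5, C1 and the varied group.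

That varied group is the one thing that separates the two members. In the cyanomethyl member it is a methylene carbon carrying a cyano group. In the 4-acetylphenyl member it is a benzene ring with an acetyl group para to the point of attachment. On both sides of each reaction the group stands on C7, an atom whose bonds change. On the left, C7 is the end of the chain that does not carry B5; on the right, C7 is the carbon that holds B5.

Right-hand side less left-hand side, taken between the reactant and the product, each at its lowest located minimum: that is either member's reaction energy; gas phase and electronic energy are common to the four reaction energies; lower means further towards the negative; at 1.0 kcal/mol or less apart, two reaction energies are too close to call; at neither level is a structure relaxed again: reactants and products stand as optimised at B3LYP-D3(BJ)/def2-SVP. Taken at M06-2X/def2-TZVP, the reaction energy is 2.2 kcal/mol in the cyanomethyl member's case and 5.4 kcal/mol in the 4-acetylphenyl member's; the cyanomethyl member's reaction energy is the lower of the two, by 3.2 kcal/mol. At ωB97M-V/def2-TZVP the cyanomethyl member shows a reaction energy of 2.2 kcal/mol, the 4-acetylphenyl member one of 4.4 kcal/mol; the two differ by 2.2 kcal/mol, with the cyanomethyl member the lower. The difference, the 4-acetylphenyl member's reaction energy less the cyanomethyl member's, is what a formal exchange would cost or give: the 4-acetylphenyl member's reaction forwards together with the cyanomethyl member's backwards. Between M06-2X/def2-TZVP and ωB97M-V/def2-TZVP the shifts in reaction energy are 0.0 kcal/mol for the cyanomethyl member, -1.0 kcal/mol for the 4-acetylphenyl member: the difference goes from +3.2 kcal/mol to +2.2 kcal/mol, a change of 1.0 kcal/mol. Within the class (130 counted pairs from 95 reactions), the median sizes are 0.4 kcal/mol for the shift of a reaction energy and 0.6 kcal/mol for the change of a difference; in eight pairs out of ten the change stays at 1.0 kcal/mol or less; a lower member can be named at M06-2X/def2-TZVP in 99 pairs: at ωB97M-V/def2-TZVP the same member is lower in 95, the other in none, and the call is too close in 4; the pairs counted for the class include this pair. For a pair of the class that was not counted, carry the difference at M06-2X/def2-TZVP over unchanged; eight times out of ten the difference at ωB97M-V/def2-TZVP lies within 1.0 kcal/mol of that; the ranking is kept in 95 of 99 ranked pairs; here the difference is no steadier than a single reaction energy, whose median shift is 0.4 kcal/mol against 0.6 kcal/mol; the counts compare one setting with the other and give no verdict on either level. The rule, applied to this pair, misses by 1.0 kcal/mol, within the 1.0 kcal/mol allowed; the cyanomethyl member stays the lower member, at M06-2X/def2-TZVP and at ωB97M-V/def2-TZVP.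

How often such an estimate holds was counted on some computed cases of the class; for further cases it may hold less often.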